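The groups at the reacting atoms come straight off the drawing: `O=[C:7]=[CH:4]/[CH:5]=[C:9](/Cc1ccccc1)[CH:2]=[CH2:6]>>O=[C:7]1[CH2:6][CH:2]=[C:9](Cc2ccccc2)[CH:5]=[CH:4]1`. The step drawn here, read from left to right, is a six-electron ring closure of a dienylketene to a cyclohexa-2,4-dienone. In the open-chain reactant, C7 is the ketene carbon: it carries the oxygen and is double-bonded to C4, which bears one hydrogen. C4 is joined to C5, also with one hydrogen, and C5 is double-bonded to C9. C9 carries the benzyl group, whose phenyl ring stands one methylene away from it, and C9 is also joined to C2. C2 bears one hydrogen and is double-bonded to C6, the methylene end of the chain and the other reacting atom. The new bond is C7-C6, and it closes a six-membered carbocycle. C7-C4 drops to a single bond. C5-C9 drops to a single bond. C2-C6 drops to a single bond. C4-C5 rises to a double bond. C9-C2 rises to a double bond. In the product, C7 is a ring ketone carbon bonded to C4 and C6, and C6 is a ring methylene between C7 and C2. The geometries come from B3LYP-D3(BJ)/def2-SVP; the barriers, electronic energies in the gas phase, count from the minimum at the reactant end of the path. The barrier of this step: 7.1 kcal/mol at B3LYP-D3(BJ)/def2-SVP; 8.1 kcal/mol at B3LYP-D3(BJ)/def2-TZVP; the move, +1.0 kcal/mol. For that change the class's median is +1.0 kcal/mol over 62 steps computed alike; eight of ten lie between +0.8 kcal/mol and +1.2 kcal/mol; this step lies inside that span. For a next step computed alike expect the barrier at B3LYP-D3(BJ)/def2-TZVP within 0.2 kcal/mol of its barrier at B3LYP-D3(BJ)/def2-SVP plus the class's median: eight of ten or more of the counted steps lay inside. This step itself: 7.1 kcal/mol at B3LYP-D3(BJ)/def2-SVP against 8.1 kcal/mol at B3LYP-D3(BJ)/def2-TZVP, 1.0 kcal/mol apart; with the median added 8.1 kcal/mol, 0.0 kcal/mol apart: within the allowance. This step is itself among the 62 steps counted.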